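`[RhH:3]<-1(<-[C-]#[O+])(<-[C-:4]#[O+])(<-[CH2:2]=[CH:1]1[C@H]1CC(=O)c2cc(F)ccc2N1C(OC)=O)<-[P](C1CCCCC1)(C1CCCCC1)C1CCCCC1`

The ring frame is the same on both sides of this step: a benzene ring bearing fluorine, fused to a nitrogen ring that carries a ketone, with a methyl carbamate on that nitrogen. The ring carbon beside the nitrogen holds the arm made of C1 and C2 throughout.

`[RhH:3]<-1(<-[C-]#[O+])(<-[C-:4]#[O+])(<-[CH2:2]=[CH:1]1[C@H]1CC(=O)c2cc(F)ccc2N1C(OC)=O)<-[P](C1CCCCC1)(C1CCCCC1)C1CCCCC1>>[Rh:3](<-[P](C1CCCCC1)(C1CCCCC1)C1CCCCC1)(<-[C-:4]#[O+])(<-[C-]#[O+])[C@H:1]([CH3:2])[C@@H]1N(c2ccc(F)cc2C(C1)=O)C(=O)OC`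

An arrow in the drawing marks a ligand atom that lends electrons to the metal, and neighbouring carbons with arrows are held side-on as one unit. What happens here is a hydride shift from rhodium to the end carbon of a bound alkene. The ligands of Rh3 at the start include tricyclohexylphosphine and two carbon monoxide ligands. OrbMol v2 (a neural network potential) produced both geometries and energies. Rh3 also carries H3 and the alkene of C1 and C2, which hangs from the ring frame. In the drawing C2-H3 forms while Rh3-H3 and Rh3-C2 break. After the step C1 stays on Rh3, now attached directly by its own bond, and C2 ends as a methyl group.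

The drawing leaves several matters open. Does the alkene already lie in line for H3 to reach C2? Were other arrangements around Rh3 explored? How far along is the transfer at the top?

At the start the alkene lies across the line from Rh3 to H3, so its turn is part of the climb. Forms with the ligands rearranged were not computed. Rh3-H3 is 1.57 Å at the outset and 1.62 Å at the top, and Rh3-C4 is 1.92 Å at the outset and 1.96 Å at the top. C1-C2 is 1.40 Å at the outset, 1.43 Å at the top and 1.54 Å at the finish. The top brings H3 between Rh3 and C2, with C1 still attached to the metal. C2-H3 is 1.58 Å at the top and 1.09 Å at the finish. Rh3-C2 comes to 2.23 Å at the top, and at the top Rh3-C1 stands at 2.14 Å. The angle C1-Rh3-H3 is 76° at the top, and the angle Rh3-H3-C2 measures 88° at the top.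

OrbMol v2 was fitted to ωB97M-V/def2-TZVPD, and a small network trained at that level on similar steps corrected its electronic energies. Electronic energies hold no zero-point energy, while a hydrogen moves in this step. The scale is gas-phase electronic energy, from the starting minimum. This step carries an activation barrier of 14.8 kcal/mol. The barrier rests on one initial conformer. Counted from the start, the final form is 5.3 kcal/mol lower. Its counterpart is an activation barrier of 20.1 kcal/mol for the way back.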